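How does the ring in `C[C:6]1=[CH:3][C:4](=O)[C@@H:8]1C1CCC1>>C/[C:6]([CH:3]=[C:4]=O)=[CH:8]\C1CCC1` come apart, and how high is the barrier to it?

Start on the left of the arrow and walk round the four-membered ring. C4 carries the ketone oxygen and has no hydrogen. On one side of it stands C3, which carries a single hydrogen and shares the ring double bond with C6. C6 carries the methyl group. On the other side of C4 stands C8, the one ring carbon with four single bonds: it carries a hydrogen and the cyclobutyl group, and it closes the ring back to C6. Every substituent keeps its place across the arrow: the methyl group on C6, the cyclobutyl group on C8, the oxygen on C4. The cyclobutyl ring is drawn the same on both sides, so you can leave it alone.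

Now read the right of the arrow. The ring is gone, and an open chain runs from C8 through C6 and C3 to C4, with the oxygen at its end. C4 and C8 are no longer joined, so C4-C8 breaks. The rest comes from counting bonds at each atom. C4 has lost a single bond and keeps its double bond to oxygen, so C4-C3 rises to a double bond, and that end of the chain is now a ketene. C8 has lost the same bond, so C6-C8 rises to a double bond. C6 still has four bonds in all, so C3-C6 drops to a single bond. That makes one break and three changes of order, and no atom takes on a new neighbour. C8 is a stereocentre on the left and a double-bond carbon on the right, and as drawn the methyl group and the cyclobutyl group stand on the same side of that double bond. The drawing tells you all of this. The height of the barrier has to come from the calculation.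

No structure was relaxed in a solvent: each number there rests on single points at the gas-phase geometries and is set against the gas phase; energies are electronic, at B3LYP-D3(BJ)/def2-SVP, the barrier counted from the minimum at the reactant end of the path; 0.5 kcal/mol or less counts as about the same. For this ring opening the calculation finds a barrier of 26.3 kcal/mol in the gas phase. The conductor-like model raises the barrier by 1.6 kcal/mol in acetonitrile and raises it by 0.9 kcal/mol in toluene. SMD raises the barrier by 1.8 kcal/mol in acetonitrile and raises it by 1.1 kcal/mol in toluene. Which of the two continuum models is used, the conductor-like one or SMD, moves the barrier by no more than 0.5 kcal/mol for either solvent. Charges are IAO charges. The labelled atoms are C3, C4, C6 and C8 as drawn, the ring carbons of the reactant: C4-C8 breaks, C4-C3 rises to a double bond, C6-C8 rises to a double bond and C3-C6 drops to a single bond. At the transition state the labelled atoms bear 0.14 e more charge, signs aside, than at the reactant end of the path. In every 100 of the 2,962 steps computed alike whose labelled atoms bear over 0.10 e more charge, signs aside, at the transition state, acetonitrile in the conductor-like model lowers the barrier in 71, raises it in 9 and leaves it about the same in 20: this step belongs to the 9 with the higher barrier; in SMD acetonitrile raises this step's barrier.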